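`C1CC1[C:6](C1CC1)=[O+:9][O-:4].N#CCC[NH2:2]`

Two bonds have to be made and one broken: C6-N2 and O4-H2 form, and N2-H2 breaks. The step as drawn is `C1CC1[C:6](C1CC1)=[O+:9][O-:4].N#CCC[NH2:2]>>N#CCC[NH:2][C:6](C1CC1)(C1CC1)[O:9][OH:4]`. As drawn, from left to right, this step is an addition of an N-H bond across a carbonyl oxide.

The carbonyl oxide is `C1CC1[C:6](C1CC1)=[O+:9][O-:4]`. Its C6 carries two cyclopropyl rings, each of three carbons, and a double bond to O9; O9 holds the formal positive charge and is bonded to O4, which holds the formal negative charge. The amine is `N#CCC[NH2:2]`. Its N2 bears two hydrogens, H2 among them, and a two-carbon chain that ends in the cyano group. The product `N#CCC[NH:2][C:6]([O:9][OH:4])(C1CC1)C1CC1` has C6 bonded to N2, O9 and both rings, all by single bonds, so C6-O9 drops to a single bond. The former H2 stands on O4, at the end of the chain C6, O9, O4, and both formal charges are gone. N2 keeps its chain and one hydrogen.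

The drawing leaves three matters open: how high the path climbs, where its highest point lies, and how far each changing bond has come at that point. In what follows, energies are given in electronic energy at B3LYP-D3(BJ)/def2-SVP in the gas phase and a barrier is counted from the complex of the two partners, unless something else is named. For the bonds, bond orders are Wiberg bond orders in the IAO basis.

Following the path from the reactant end, the atoms to look at are C6, N2, O4 and H2. 27% of the way along the stretch of the path in which the bonds change, the electronic energy at B3LYP-D3(BJ)/def2-SVP in the gas phase lies 8.2 kcal/mol above the complex of the two partners; C6-N2 measures 2.19 Å (bond order 0.24), O4-H2 measures 1.72 Å (0.14), N2-H2 measures 1.05 Å (0.77).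

Where does the transition state lie? The transition state is reached at 47% of the stretch of the path in which the bonds change. How high does it stand? The calculation gives a 9.2 kcal/mol barrier above the complex of the two partners, in electronic energy at B3LYP-D3(BJ)/def2-SVP in the gas phase. Beside that figure stands a 9.3 kcal/mol barrier above the complex of the two partners, in electronic energy at ωB97M-V/def2-TZVP//B3LYP-D3(BJ)/def2-SVP in the gas phase.

How far have the changing bonds come at this saddle point? At the transition state the three forming and breaking bonds stand, on average, at 27% of their change in bond order; under 40% counts as early and over 60% as late, so it is early; the per cent of the stretch measures something else, the place on the way. And how does C6-N2 stand against the two bonds at H2? C6-N2 is further along than O4-H2 at the transition state, and C6-N2 is further along than N2-H2 at the transition state. Do O4-H2 and N2-H2 change together or one after the other? Along the path O4-H2 and N2-H2 change together. Along the path the bonds change in one stage.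

On the far side of the saddle point, the bonds to read are again C6-N2, O4-H2 and N2-H2. 99% of the way along the stretch of the path in which the bonds change, the electronic energy at B3LYP-D3(BJ)/def2-SVP in the gas phase lies 16.8 kcal/mol below the complex of the two partners; C6-N2 measures 1.52 Å (bond order 0.94), O4-H2 measures 0.99 Å (0.75), N2-H2 measures 1.78 Å (0.12). At 99% of that stretch the path is not yet at its end: the energy there lies 4.2 kcal/mol above the minimum at the product end of the path. For the step as drawn, the calculation finds a -21.0 kcal/mol reaction energy between the minima at the two ends of the path, in electronic energy at B3LYP-D3(BJ)/def2-SVP in the gas phase.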